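`CC[S@@:4](=O)[O:6][C:7](C)(C)[C:8]#[CH:9]>>CC[S@:4](=O)([CH:9]=[C:8]=[C:7](C)C)=[O:6]`

`C[C:7](C)([C:8]#[CH:9])[O:6][S@@:4](=O)C(F)(F)F>>C[C:7](C)=[C:8]=[CH:9][S@:4](=O)(C(F)(F)F)=[O:6]`

As drawn, from left to right, either reaction is a [2,3] rearrangement of a propargyl sulfinate to an allenyl sulfone.

The single change between the two structures is the group on S4: the ethyl member carries an ethyl group there, the trifluoromethyl member a trifluoromethyl group. Everything else in the reactants is common to both. Each reactant is a sulfinate ester in which S4 bears the varied group, a terminal oxygen and O6. O6 is joined to C7, a tertiary carbon that also carries two methyl groups and the alkyne carbon C8. C8 is triple-bonded to C9, the terminal carbon, which has one hydrogen. In both reactions C9-S4 forms and C7-O6 breaks. The varied group therefore sits directly on an atom that gains a bond, and its own bond to S4 is drawn alike on both sides of the arrow. The five atoms S4, O6, C7, C8 and C9 make up the ring of the transition state. As drawn, O6-S4 rises to a double bond, C8-C7 rises to a double bond, and the triple bond C9-C8 becomes a double bond. Each product is an allenyl sulfone: S4 holds the varied group and two oxygens and is attached to the allene chain of C9, C8 and C7, with the hydrogen on C9 and the two methyl groups on C7.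

For either member a barrier is the height above the reactant at its lowest located minimum; the numbers compared are electronic energies in the gas phase; which barrier is the lower is said only for gaps over 1.0 kcal/mol; the energies at both levels rest on the geometries optimised at B3LYP-D3(BJ)/def2-SVP.

For the ethyl member the barrier at B3LYP/def2-SVP is 32.2 kcal/mol, for the trifluoromethyl member it is 30.5 kcal/mol, a gap of 1.7 kcal/mol with the trifluoromethyl member as the lower.

At B3LYP-D3(BJ)/def2-SVP, the ethyl member has a barrier of 30.8 kcal/mol and the trifluoromethyl member one of 29.1 kcal/mol; between the two lies a gap of 1.7 kcal/mol, the trifluoromethyl member being the lower.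

The ethyl member's barrier moves by -1.4 kcal/mol from B3LYP/def2-SVP to B3LYP-D3(BJ)/def2-SVP, the trifluoromethyl member's by -1.4 kcal/mol: taken as the trifluoromethyl member's barrier less the ethyl member's, the gap is -1.7 kcal/mol before the change and after, the same to the tenth.

Across 39 counted pairs of 33 reactions in this class, a barrier's move has a median size of 2.5 kcal/mol, a gap's move one of 0.2 kcal/mol, and eight of ten gaps move by no more than 0.7 kcal/mol; where the gap is called at B3LYP/def2-SVP, in 13 pairs, the order holds at B3LYP-D3(BJ)/def2-SVP in 11, turns in none and is too close to call in 2; this pair is among those counted.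

Turning to a further pair of the class, the gap at B3LYP/def2-SVP carries over to B3LYP-D3(BJ)/def2-SVP as it is, within 0.7 kcal/mol in eight cases of ten; the barriers themselves move at least twice as far: 2.5 kcal/mol in the median against 0.2 kcal/mol; these numbers leave aside how near either level comes to the truth.

Here the gap moves by 0.0 kcal/mol, which is within the allowance of 0.7 kcal/mol; and the order stands: the lower barrier is the trifluoromethyl member's at B3LYP/def2-SVP and at B3LYP-D3(BJ)/def2-SVP.

How often such an estimate holds was counted on some computed cases of the class; for further cases it may hold less often.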